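On seeing `[H]/N=C/NC=O` next to `[H]/N=C/[NH+]=[C-]O`, the forecaster thought of a shift of one hydrogen between two neighbouring atoms inside the formyl group. That much can be read off the drawings. In the labelled reactant `[H]/N=C/N[CH:9]=[O:3]`, H9 sits on C9, and C9 carries the doubly bonded O3. In the labelled product `[H]/N=C/[NH+]=[C-:9][OH:3]`, the same H9 sits on O3, and C9 is left with only two neighbours, the nitrogen, now doubly bonded to it, and O3, now singly bonded. The nitrogen is drawn with a positive formal charge and C9 with a negative one. The chain on the other side of that nitrogen is drawn the same in both structures.

The forecaster reasoned that the hydrogen would have to pass through a ring of three atoms, namely C9, H9 and O3. It reasoned that the hydrogen would be a long way from both partners at the crossing point, and that the carbon-oxygen bond would have to give up double-bond character on the way. From this the forecaster concluded that the barrier should be very high. The forecaster thought that the lone pair of the neighbouring nitrogen could help somewhat as the hydrogen leaves. The forecaster judged the product, with its two-coordinate carbon, to lie a long way above the reactant. It therefore expected a late, product-like transition state. In the forecaster's view the O3-H9 distance should already be fairly short there, and the C9-H9 distance should be stretched beyond its normal length.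

Now to what the calculation gives, geometry before energy. The reacting atoms do form a ring of three atoms at the saddle point, and the path has a single stage. The bond being given up starts with C9-H9 at 1.12 Å at the reactant end of the path. The optimised saddle point has C9-H9 at 1.23 Å at the transition state. On this distance, the forecast of 1.38 Å for C9-H9 is 0.15 Å longer than the calculated value and counts as a hit. The other side of the ring is the contact between H9 and the oxygen. There the saddle point shows O3-H9 at 1.22 Å, and the finished bond comes out with O3-H9 at 0.97 Å at the product end of the path. The blind forecast of 1.28 Å for O3-H9 at the transition state is 0.06 Å longer than the calculated value and counts as a hit.

Distances are one way to look at the ring; the electron count in each bond is another. A word on terms: by bond order is meant the Wiberg bond order in the IAO basis, by charge the IAO charge, at B3LYP-D3(BJ)/def2-SVP. The computed structure carries a C9-H9 bond order of 0.54 at the transition state and an O3-H9 bond order of 0.31. The carbon-oxygen link of the ring keeps a C9-O3 bond order of 1.59. The charges tell where the electrons go while H9 is in transit. The hydrogen begins with a charge of 0.09 e on H9 at the reactant end of the path and has a charge of 0.36 e on H9 at the transition state. The carbon it leaves begins with a charge of 0.32 e on C9 at the reactant end of the path and has a charge of 0.06 e on C9 at the transition state. The oxygen goes from a charge of -0.43 e on O3 at the reactant end of the path to a charge of -0.49 e on O3 at the transition state.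

How far along is the change when the top of the path is reached? Counted in bond order, C9-H9 has covered 40% of the way to its product bond order, and O3-H9 has covered 31% of the way to its product bond order. As a single figure, on average the two forming and breaking bonds stand at 36% of their change in bond order. As to where the saddle point lies on the path, the blind forecast that the transition state would be late does not hold: the transition state is early.

That leaves the energies. The convention comes in one sentence: energies are given in electronic energy at M06-2X/def2-TZVP//B3LYP-D3(BJ)/def2-SVP in the gas phase, unless something else is named, and a barrier is counted from the minimum at the reactant end of the path. From one end of the path to the other, the calculation finds a reaction energy in electronic energy between the minima at the two ends of the path at M06-2X/def2-TZVP//B3LYP-D3(BJ)/def2-SVP in the gas phase that comes to 35.6 kcal/mol. The height of the saddle point was evaluated with three functionals on one and the same geometry. The functional used for the geometry yields a barrier of 77.4 kcal/mol in electronic energy above the minimum at the reactant end of the path at B3LYP-D3(BJ)/def2-SVP in the gas phase. A second single-point evaluation returns a barrier of 74.7 kcal/mol in electronic energy above the minimum at the reactant end of the path at ωB97M-V/def2-TZVP//B3LYP-D3(BJ)/def2-SVP in the gas phase. The third is a barrier of 76.1 kcal/mol in electronic energy above the minimum at the reactant end of the path at M06-2X/def2-TZVP//B3LYP-D3(BJ)/def2-SVP in the gas phase. For this height, the blind forecast of 72.0 kcal/mol for the barrier in electronic energy above the minimum at the reactant end of the path at M06-2X/def2-TZVP//B3LYP-D3(BJ)/def2-SVP in the gas phase lies 4.1 kcal/mol under the calculated value.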